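Question: what barrier does the calculation give for this step, how far apart do two kinds of calculation place it, and what is to be allowed for on a next step of its class?

In the reaction `C/[N+:9]([CH2-:3])=[CH:4]/C#N.C[Si](C)(C)[C:2]#[CH:5]>>C[Si](C)(C)[C:2]1=[CH:5][C@@H:4](C#N)[N:9](C)[CH2:3]1`, a cyano group sits on C4, a methyl group on N9 and a trimethylsilyl group on C2. The step drawn here, read from left to right, is a 1,3-dipolar cycloaddition of an azomethine ylide to an alkyne.

The ylide is `C/[N+:9]([CH2-:3])=[CH:4]/C#N`, and its reacting part is a chain of three atoms, C3, N9 and C4. C3 is a methylene end with a formal negative charge. N9 bears the formal positive charge and the methyl group. C4 carries one hydrogen and the cyano group, and it is joined to N9 by a double bond as drawn. The alkyne is `C[Si](C)(C)[C:2]#[CH:5]`: C2 and C5 are joined by a triple bond, C5 is the terminal carbon with one hydrogen, and C2 bears the silicon of the trimethylsilyl group. The labels pair the ends of the two molecules: C4, with its cyano group, meets C5, with its hydrogen, and the methylene carbon C3 meets C2, with its silyl group. So C4-C5 forms and C3-C2 forms, two new carbon-carbon bonds in the same step, and C5-C2 drops to a double bond and C4-N9 to a single bond. The product `C[Si](C)(C)[C:2]1=[CH:5][C@@H:4](C#N)[N:9](C)[CH2:3]1` holds a new five-membered ring with N9 in it and its one double bond between C5 and C2; C4 is now a stereocentre, and the formal charges on C3 and N9 are gone.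

Counted from the complex of the two partners: electronic energies, gas phase, geometries from B3LYP-D3(BJ)/def2-SVP throughout. The two molecules first bind to a complex that lies 6.9 kcal/mol below them at B3LYP-D3(BJ)/def2-SVP; the saddle point lies above that complex and 1.1 kcal/mol below the separated molecules: hence the barriers here count from the complex. The depth of the complex is no sharp number here: in a double-zeta basis close partners borrow each other's basis functions, and that lowers both the complex and the transition state by a few kcal/mol against the separated molecules. The barrier of this step: 5.8 kcal/mol at B3LYP-D3(BJ)/def2-SVP; 6.8 kcal/mol at ωB97M-V/def2-TZVP; the move, +1.0 kcal/mol. In its class, 137 steps computed alike, the same change comes to +1.1 kcal/mol in the median and to between 0.0 kcal/mol and +1.7 kcal/mol in eight of ten: this step lies inside that span. A next step of this class computed alike: its barrier at B3LYP-D3(BJ)/def2-SVP plus the class's median, give or take 1.1 kcal/mol, is what to expect at ωB97M-V/def2-TZVP: it held in eight of ten or more of these steps. This step's own sum, 6.9 kcal/mol, misses its barrier at ωB97M-V/def2-TZVP by 0.1 kcal/mol: within the allowance; taken as it is, the barrier at B3LYP-D3(BJ)/def2-SVP misses that at ωB97M-V/def2-TZVP by 1.0 kcal/mol; this step is itself among the 137 steps counted.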